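Start with the drawing, `c1cc(C2CCCC2)c[c:1]([N+:7]#[C-:3])c1>>c1cc(C2CCCC2)c[c:1]([C:3]#[N:7])c1`, and with what sits on the reacting atoms. C1 is a carbon of a benzene ring, and on the left it carries the isocyano group through N7. The end of that group is C3, and the drawing gives N7 a formal positive charge and C3 a formal negative one. Both ring neighbours of C1 carry hydrogen. The next ring carbon along on one side bears the cyclopentyl group, a saturated ring of five carbons. That group carries no label, and none of its bonds changes. On the right, C1 carries the cyano group through C3, N7 is the end of the group, and the formal charges are gone.

What has to happen? The C1-N7 bond breaks and the C1-C3 bond forms. C3 and N7 are joined by a triple bond on both sides of the arrow. The step drawn here, read from left to right, is a rearrangement of an isocyanide to a nitrile.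

The saddle point and the minima on both sides were optimised at B3LYP-D3(BJ)/def2-SVP, and every other level you meet today is a single point on those geometries. So what is open? How high does the barrier stand at the level of the optimisation? What do the other levels give for this one saddle point, and what do they give for the reaction energy?

Before any number, one convention: the level is B3LYP-D3(BJ)/def2-SVP in the gas phase and the energies are given in electronic energy, unless something else is named; a barrier is counted from the reactant at its lowest located minimum.

How high, then? This step has a 42.1 kcal/mol barrier in electronic energy above the reactant at its lowest located minimum at B3LYP-D3(BJ)/def2-SVP in the gas phase. Now take the names in order. Swap the basis set, and the calculation comes out with a 39.0 kcal/mol barrier in electronic energy above the reactant at its lowest located minimum at B3LYP-D3(BJ)/6-31G(d)//B3LYP-D3(BJ)/def2-SVP in the gas phase. What about another functional? Here the step shows a 41.2 kcal/mol barrier in electronic energy above the reactant at its lowest located minimum at PBE0-D3(BJ)/def2-SVP//B3LYP-D3(BJ)/def2-SVP in the gas phase. A third functional gives a 42.2 kcal/mol barrier in electronic energy above the reactant at its lowest located minimum at ωB97X-D/def2-SVP//B3LYP-D3(BJ)/def2-SVP in the gas phase. Give that third functional another basis set, and the computed figure is a 38.9 kcal/mol barrier in electronic energy above the reactant at its lowest located minimum at ωB97X-D/def2-TZVP//B3LYP-D3(BJ)/def2-SVP in the gas phase.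

Now the two ends of the arrow. The optimised structures come with a -19.2 kcal/mol reaction energy in electronic energy between the separate, relaxed molecules of the two sides at B3LYP-D3(BJ)/def2-SVP in the gas phase. The swap of basis set brings a -21.4 kcal/mol reaction energy in electronic energy between the separate, relaxed molecules of the two sides at B3LYP-D3(BJ)/6-31G(d)//B3LYP-D3(BJ)/def2-SVP in the gas phase. The second functional yields a -19.8 kcal/mol reaction energy in electronic energy between the separate, relaxed molecules of the two sides at PBE0-D3(BJ)/def2-SVP//B3LYP-D3(BJ)/def2-SVP in the gas phase. The third shows a -18.8 kcal/mol reaction energy in electronic energy between the separate, relaxed molecules of the two sides at ωB97X-D/def2-SVP//B3LYP-D3(BJ)/def2-SVP in the gas phase. With its other basis set comes a -20.4 kcal/mol reaction energy in electronic energy between the separate, relaxed molecules of the two sides at ωB97X-D/def2-TZVP//B3LYP-D3(BJ)/def2-SVP in the gas phase.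

Now set each barrier against the one at the level of the optimisation, in the same order as before. Begin with the swap of basis set: going from B3LYP-D3(BJ)/def2-SVP to B3LYP-D3(BJ)/6-31G(d)//B3LYP-D3(BJ)/def2-SVP, in electronic energy in the gas phase, lowers the barrier, counted from the reactant at its lowest located minimum, by 3.2 kcal/mol. Next in line, going from B3LYP-D3(BJ)/def2-SVP to PBE0-D3(BJ)/def2-SVP//B3LYP-D3(BJ)/def2-SVP, in electronic energy in the gas phase, moves the barrier, counted from the reactant at its lowest located minimum, by 0.9 kcal/mol, which counts as about the same. Then comes the third functional, where going from B3LYP-D3(BJ)/def2-SVP to ωB97X-D/def2-SVP//B3LYP-D3(BJ)/def2-SVP, in electronic energy in the gas phase, moves the barrier, counted from the reactant at its lowest located minimum, by 0.0 kcal/mol, which counts as about the same. And for the final level of the four, going from B3LYP-D3(BJ)/def2-SVP to ωB97X-D/def2-TZVP//B3LYP-D3(BJ)/def2-SVP, in electronic energy in the gas phase, lowers the barrier, counted from the reactant at its lowest located minimum, by 3.2 kcal/mol.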